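`C[Si](C)(C)c1cc[n:4]cc1.[CH3:1][Br:3]`

Take nothing on trust, and begin with what the drawing itself shows. N4 is a bare ring nitrogen: it carries no group of its own, and its two neighbours are ring carbons that bear hydrogen. The trimethylsilyl group stands on the ring carbon opposite N4. Its silicon carries three methyl groups and is bonded to neither N4 nor C1. C1 is a methyl carbon, and its one neighbour other than hydrogen is Br3. Written out, the reaction is `C[Si](C)(C)c1cc[n:4]cc1.[CH3:1][Br:3]>>C[Si](C)(C)c1cc[n+:4]([CH3:1])cc1.[Br-:3]`. N4-C1 forms and C1-Br3 breaks. Br3 leaves as a bromide ion, and N4 ends up with a formal positive charge in a ring that stays whole. As drawn, from left to right, this step is a Menshutkin-type alkylation of an azine at nitrogen by an alkyl halide.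

From these structures the forecaster reasoned that N4 would attack C1 from the side opposite Br3. It reasoned that the two bond changes would be coupled through a single transition state. It concluded that no intermediate could appear at C1, and it expected a path of one stage. The forecaster argued that the leaving group would have to loosen before the nucleophile could bond strongly. The forecaster expected C1-Br3 to change before N4-C1, and it expected a central transition state. The forecaster also guessed a height for the barrier, counted from the complex of the two partners.

On what terms is anything here counted? Barriers are counted from the complex of the two partners; unless something else is named they are given in electronic energy, in a conductor-like polarizable continuum model of acetonitrile, at B3LYP-D3(BJ)/ma-def2-SVP (with p functions on hydrogen); the geometries were optimised in that medium too. In what follows, the charges are IAO charges and the bond orders are of Wiberg's kind, in the IAO basis.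

Look at C1. How far does it stand from N4 and from Br3? 23% into the stretch of the path in which the bonds change, the electronic energy at B3LYP-D3(BJ)/ma-def2-SVP (with p functions on hydrogen) in a conductor-like polarizable continuum model of acetonitrile stands at 7.8 kcal/mol above the complex of the two partners; N4-C1 is 2.37 Å long (bond order 0.14), C1-Br3 is 2.18 Å long (0.79).

Where on this path is the transition state? The transition state lies at 42% of the stretch of the path in which the bonds change. The blind forecast that the transition state would be central does not hold: the two forming and breaking bonds have made 37% of their change in bond order at the transition state, on average: by that measure (under 40% early, over 60% late) it is early; where it lies on the way, in per cent of the stretch, is another measure.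

How high is it? The calculation finds a barrier in electronic energy above the complex of the two partners at ωB97M-V/def2-TZVP//B3LYP-D3(BJ)/ma-def2-SVP (with p functions on hydrogen) in a conductor-like polarizable continuum model of acetonitrile that comes to 15.8 kcal/mol. Beside it stands a barrier in electronic energy above the complex of the two partners at B3LYP-D3(BJ)/ma-def2-SVP (with p functions on hydrogen) in a conductor-like polarizable continuum model of acetonitrile that comes to 10.7 kcal/mol. The blind forecast of 20.0 kcal/mol for the barrier in electronic energy above the complex of the two partners at B3LYP-D3(BJ)/ma-def2-SVP (with p functions on hydrogen) in a conductor-like polarizable continuum model of acetonitrile was 9.3 kcal/mol too high.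

Regarding the sequence of the two bonds, the blind forecast that C1-Br3 would change before N4-C1 along the path has the numbers leaning its way: measured against a full single bond, the bond orders put C1-Br3 ahead, though the lead is not wide enough on every measure for a firm call. The number of stages is the next thing to test: the forecast that the path would run in one stage holds: the path has a single stage.

Past the transition state, how long are N4-C1 and C1-Br3? 50% into the stretch of the path in which the bonds change, the electronic energy at B3LYP-D3(BJ)/ma-def2-SVP (with p functions on hydrogen) in a conductor-like polarizable continuum model of acetonitrile stands at 10.0 kcal/mol above the complex of the two partners; N4-C1 is 2.09 Å long (bond order 0.41), C1-Br3 is 2.45 Å long (0.46). The point at 50% of that stretch is not the path's end: its energy stands 36.0 kcal/mol above the minimum at the product end of the path. The calculation gives a reaction energy in electronic energy between the minima at the two ends of the path at B3LYP-D3(BJ)/ma-def2-SVP (with p functions on hydrogen) in a conductor-like polarizable continuum model of acetonitrile that comes to -26.0 kcal/mol.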